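Both paths start from the same two molecules: the ketene `COC(OC)[C:7](=[C:5]=[O:2])[C:3](C)=[O:10]` and the alkyne `C[C:9]#[CH:8]`. In the ketene, C7 holds the dimethoxymethyl group and the acetyl group, whose carbonyl is C3 and O10. C7 is also doubly bonded to C5, the ketene carbon, which carries O2. In the alkyne, C9 carries the methyl group and C8 carries the hydrogen. Both paths tie the two alkyne carbons to O10 and to C5. Each product has a six-membered ring holding one oxygen. On either path, C3-C7 rises to a double bond, C8-C9 drops from a triple to a double bond, and O10-C3 and C7-C5 each drop to a single bond.

The fork lies in the alkyne, whose two ends are different. On the substituted carbon at acyl oxygen path, O10-C9 forms and C5-C8 forms, which gives `COC(OC)[c:7]1[c:3](C)[o:10][c:9](C)[cH:8][c:5]1=[O:2]`. On the substituted carbon at ketene carbon path, the ends swap: O10-C8 forms and C5-C9 forms, which gives `COC(OC)c1c(C)occ(C)c1=O`. Put the two products side by side and the difference is where the methyl group from the alkyne lands: beside the ring oxygen in one, beside the ketone carbon in the other. As someone who has to make one of these rings, that placement is what I want to know about.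

For what comes next, charges are IAO charges and bond orders are Wiberg bond orders in the IAO basis, at B3LYP-D3(BJ)/def2-SVP. How high is each barrier? How far has each new bond come at each transition state? Where does the charge sit on the reacting atoms? And how do the two products compare?

Start with where the saddle points lie along the way: the transition state is early in both paths. Now the heights. The level is ωB97M-V/def2-TZVP//B3LYP-D3(BJ)/def2-SVP in the gas phase and the energies are given in electronic energy, unless something else is named; a barrier is counted from the separated molecules. In the calculation, going from the substituted carbon at acyl oxygen path to the substituted carbon at ketene carbon path raises the barrier in electronic energy above the separated molecules at ωB97M-V/def2-TZVP//B3LYP-D3(BJ)/def2-SVP in the gas phase by 4.7 kcal/mol, from 20.8 kcal/mol to 25.5 kcal/mol. With both barriers on the page, the substituted carbon at acyl oxygen path is favoured over the substituted carbon at ketene carbon path, of the paths computed.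

What separates the two transition states? Take the new bonds, one path at a time. Looking at the pair of bonds closing the ring, at the transition state of the substituted carbon at acyl oxygen path, C5-C8 is further along than O10-C9. The other path has its own pair to look at, and here C5-C9 is further along than O10-C8 at the transition state of the substituted carbon at ketene carbon path. How evenly does each pair move? On that question, the synchronicity at the transition state of the substituted carbon at ketene carbon path, 0.68, is larger than that at the transition state of the substituted carbon at acyl oxygen path, 0.43.

Next come the atoms themselves. At this saddle point the alkyne carbons carry distinct charges: the calculation shows C9 with a charge of 0.14 e at the transition state of the substituted carbon at acyl oxygen path and C8 with a charge of -0.25 e. Turning to the other path, the optimised structure has C8 with a charge of -0.07 e at the transition state of the substituted carbon at ketene carbon path and C9 with a charge of -0.06 e. The oxygen that takes up the alkyne deserves a look too: the charge on O10 at the transition state of the substituted carbon at acyl oxygen path, -0.46 e, is more negative than that at the transition state of the substituted carbon at ketene carbon path, -0.43 e. Two further measures belong in the comparison, and for them the two paths are about the same in the mean share of their change in bond order that the two forming bonds have made and the charge on C5, all at the transition state.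

What about the two rings once they are made? For the products, the reaction energy in electronic energy between the separate, relaxed molecules of the two sides at ωB97M-V/def2-TZVP//B3LYP-D3(BJ)/def2-SVP in the gas phase on the substituted carbon at ketene carbon path, -57.5 kcal/mol, is higher than that on the substituted carbon at acyl oxygen path, -59.5 kcal/mol.

A second pair of barriers comes from the method that built the structures: the barrier in electronic energy above the separated molecules at B3LYP-D3(BJ)/def2-SVP in the gas phase on the substituted carbon at acyl oxygen path, 13.7 kcal/mol, is lower than that on the substituted carbon at ketene carbon path, 17.9 kcal/mol.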